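I read the drawing first: `CCC(=O)/[CH:3]=[CH:2]/COC/[CH:6]=[CH:4]/[CH:9]=[CH2:1]>>CCC(=O)[C@@H:3]1[CH2:1][CH:9]=[CH:4][C@H:6]2COC[C@H:2]21`. C3 carries a ketone group, and an ethyl group sits on the carbonyl carbon. C3 is double-bonded to C2. From C2 a methylene runs to an ether oxygen, and a second methylene runs from that oxygen to C6. C6 is double-bonded to C4. C4 is singly bonded to C9. C9 is double-bonded to C1, and C1 is a bare methylene end. So the chain can bite its own tail. I need two new bonds: C1-C3 forms, and C6-C2 forms. C1-C9, C4-C6 and C3-C2 each drop to a single bond. C9-C4 rises to a double bond. The product has a six-membered ring of carbons fused to a five-membered ring that holds the oxygen.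

The step drawn here, read from left to right, is an intramolecular Diels-Alder reaction.

I follow one path. It is cis at the ring fusion and s-cis at the carbonyl on C3.

Now the forecaster's side, from the structures alone. The forecaster reasoned that the ketone should lower the empty orbital of the double bond on C3 and bring the barrier down. It reasoned that a cis ring fusion should let the two ends meet with little twisting in the tether. The forecaster thought that folding the extended reactant would cost energy before any bond formed. For the overall step, the forecaster reasoned that turning two pi bonds into two sigma bonds should release a great deal of energy. It thought the new five-membered ring would take back only a modest share of that.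

I want an energy now. Unless something else is named, barriers are counted from the reactant at its lowest located minimum and given in electronic energy, in the gas phase, at ωB97M-V/def2-TZVP//B3LYP-D3(BJ)/def2-SVP. I start with the barrier itself. The calculation gives a 22.7 kcal/mol barrier at ωB97M-V/def2-TZVP//B3LYP-D3(BJ)/def2-SVP in the gas phase, in electronic energy, above the reactant at its lowest located minimum. The blind forecast of 23.0 kcal/mol for the barrier in electronic energy above the reactant at its lowest located minimum at ωB97M-V/def2-TZVP//B3LYP-D3(BJ)/def2-SVP in the gas phase came out 0.3 kcal/mol too high, which counts as a hit.

Next I ask where the count starts. The reactant end of the path is a minimum of its own. The same saddle point carries a 19.9 kcal/mol barrier at ωB97M-V/def2-TZVP//B3LYP-D3(BJ)/def2-SVP in the gas phase, in electronic energy, above the minimum at the reactant end of the path.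

Now I hold the structures still and change the level. Level after level on the same structures (the saddle point and the minima on both sides, from B3LYP-D3(BJ)/def2-SVP), the barrier in electronic energy above the reactant at its lowest located minimum in the gas phase reads 18.8 kcal/mol at B3LYP-D3(BJ)/def2-SVP, 20.1 kcal/mol at B3LYP-D3(BJ)/def2-TZVP, 17.1 kcal/mol at PBE0-D3(BJ)/def2-TZVP, 22.7 kcal/mol at ωB97X-D/6-311+G(d,p) and 22.7 kcal/mol at ωB97M-V/def2-TZVP.

I take the shifts one at a time, each from the level of the geometries. I begin with the basis set. From B3LYP-D3(BJ)/def2-SVP to B3LYP-D3(BJ)/def2-TZVP//B3LYP-D3(BJ)/def2-SVP the barrier, counted from the reactant at its lowest located minimum, rises by 1.3 kcal/mol; both barriers are in electronic energy in the gas phase. I swap the functional as well. From B3LYP-D3(BJ)/def2-SVP to PBE0-D3(BJ)/def2-TZVP//B3LYP-D3(BJ)/def2-SVP the barrier, counted from the reactant at its lowest located minimum, falls by 1.7 kcal/mol; both barriers are in electronic energy in the gas phase. One swap remains. From B3LYP-D3(BJ)/def2-SVP to ωB97X-D/6-311+G(d,p)//B3LYP-D3(BJ)/def2-SVP the barrier, counted from the reactant at its lowest located minimum, rises by 3.9 kcal/mol; both barriers are in electronic energy in the gas phase.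

Last, I look at where the step leads. The path has a reaction energy of -40.5 kcal/mol at ωB97M-V/def2-TZVP//B3LYP-D3(BJ)/def2-SVP in the gas phase, in electronic energy, between the minima at the two ends of the path. It also shows a reaction energy of -35.2 kcal/mol at B3LYP-D3(BJ)/def2-SVP in the gas phase, in electronic energy, between the minima at the two ends of the path. The step has a reaction energy of -38.0 kcal/mol at ωB97M-V/def2-TZVP//B3LYP-D3(BJ)/def2-SVP in the gas phase, in electronic energy, between the reactant and the product, each at its lowest located minimum. The blind forecast of -36.0 kcal/mol for the reaction energy in electronic energy between the reactant and the product, each at its lowest located minimum at ωB97M-V/def2-TZVP//B3LYP-D3(BJ)/def2-SVP in the gas phase came out 2.0 kcal/mol too high, which counts as a hit.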